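Could you take me through this step, `F[B-:4](F)([CH2:9][CH:3]=[CH2:1])[N+:2](C1OCCO1)=[CH2:7]>>F[B:4](F)[N:2](C1OCCO1)[CH2:7][CH2:1][CH:3]=[CH2:9]`?

Start with the ring of six atoms in which the bonds change: C1, C3, C9, B4, N2 and C7. Walk around it. C7 is a methylene end, doubly bonded to N2, and N2 carries a formal plus charge. N2 also bears a five-membered ring holding two oxygens, and that ring stays outside the six reacting atoms. B4 carries a formal minus charge and two fluorines, and it holds the allyl group through C9. Along that group, C3 joins C9 by a single bond and C1 by a double bond, which leaves C1 as the free methylene end, facing C7 across the gap that closes the ring.

As drawn, from left to right, this step is a transfer of the allyl group from boron to the imine carbon within the adduct of an allylborane with an imine, over a ring of six, giving an aminoborane.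

Now compare the two sides of the drawing. C1-C7 forms and C9-B4 breaks. C3-C9 rises to a double bond, while C1-C3 drops to a single bond, and N2-C7 drops to a single bond as well.

That leaves several open questions. How long are the forming and breaking bonds at the transition state? How far has each one come there? Where does that point lie between reactant and product? And how high is the climb?

Take the lengths. The saddle point has 2.13 Å for C1-C7 and 1.77 Å for C9-B4 at the transition state. For scale, the calculation has C9-B4 at 1.64 Å at the reactant end of the path, and C1-C7 at 1.54 Å at the product end of the path.

Lengths alone leave the progress open, and bond orders speak to it. Here, the charges are IAO charges and the bond orders are of Wiberg's kind, in the IAO basis, at B3LYP-D3(BJ)/def2-SVP. C1-C7 stands at 38% of its change in bond order at the transition state, and C9-B4 stands at 25% of its change in bond order. Across the pair, the two forming and breaking bonds have made 32% of their change in bond order on average. The three bonds that only shift in order stand as follows: C3-C9 with a bond order of 1.27, C1-C3 with a bond order of 1.50 and N2-C7 with a bond order of 1.42.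

Which bond carries the motion across the saddle point? The structure has a single imaginary frequency of 324i cm-1, and of the stretching of the two forming and breaking bonds in the imaginary mode, C1-C7 makes up 83%.

So where on the path are we? The transition state is early, and along the path the bonds change in one stage.

Now the energy. Unless something else is named, barriers are counted from the minimum at the reactant end of the path and given in enthalpy, in the gas phase, at B3LYP-D3(BJ)/def2-TZVP//B3LYP-D3(BJ)/def2-SVP. The step has a barrier that comes to 5.0 kcal/mol above the minimum at the reactant end of the path, in enthalpy at B3LYP-D3(BJ)/def2-TZVP//B3LYP-D3(BJ)/def2-SVP in the gas phase.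

And where does it end? The path arrives at `C=CCCN(B(F)F)C1OCCO1`, with a -24.2 kcal/mol reaction energy between the minima at the two ends of the path, in enthalpy at B3LYP-D3(BJ)/def2-TZVP//B3LYP-D3(BJ)/def2-SVP in the gas phase.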